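`Clc1cccc(-c2ccc[c:2]([N:8]=[N+:6]=[N-:7])[n:4]2)c1>>Clc1cccc(-c2ccc[c:2]3[n:8][n:6][n:7][n:4]23)c1`

`c1cc(-c2ccoc2)[n:4][c:2]([N:8]=[N+:6]=[N-:7])c1>>c1cc(-c2ccoc2)[n:4]2[n:7][n:6][n:8][c:2]2c1`

Each of the two reactions drawn here, read from left to right, is an azide-tetrazole ring closure.

One group is swapped between these two drawings: the 3-chlorophenyl member has a 3-chlorophenyl ring on its pyridine, and the 3-furyl member has a 3-furyl ring in that spot. Each starting material is a pyridine with two substituents, one on either side of the ring nitrogen N4. On one side, C2 carries the azide chain: N8 is bonded to C2, N6 stands in the middle with a formal plus charge, and N7 sits at the end with a formal minus charge. On the other side, the ring carbon bonded to N4 carries the swapped group. In both reactions the end of the azide chain bonds to the ring nitrogen: N4-N7 forms, and the drawing shows no bond breaking. C2-N8 gains double-bond character in the same step. The swapped group sits on the carbon next to N4, the atom that gains a bond, and none of its own atoms is a reacting atom. In the 3-chlorophenyl member, chlorine is meta to the link between the rings. In the 3-furyl member, one carbon lies between the linking carbon and the ring oxygen. Each product is a neutral fused bicycle: a five-membered tetrazole ring made of C2, N8, N6, N7 and N4 shares C2 and N4 with the six-membered pyridine ring, and the swapped group stays on the carbon next to N4.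

At 1.0 kcal/mol or less a gap counts as too close to call; a barrier means, for both members, the height above the reactant at its lowest located minimum; the energies at both levels rest on the geometries optimised at B3LYP-D3(BJ)/def2-SVP; every barrier below is an electronic energy in the gas phase.

The barriers at B3LYP/def2-SVP are 22.0 kcal/mol for the 3-chlorophenyl member and 20.7 kcal/mol for the 3-furyl member: the two lie 1.3 kcal/mol apart, and the 3-furyl member has the lower barrier.

The 3-chlorophenyl member's barrier stands at 20.9 kcal/mol and the 3-furyl member's at 19.6 kcal/mol at B3LYP-D3(BJ)/def2-SVP: the 3-furyl member has the lower barrier, by 1.3 kcal/mol.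

The change from B3LYP/def2-SVP to B3LYP-D3(BJ)/def2-SVP moves the 3-chlorophenyl member's barrier by -1.1 kcal/mol and the 3-furyl member's by -1.1 kcal/mol: taken as the 3-furyl member's barrier less the 3-chlorophenyl member's, the gap is -1.3 kcal/mol before the change and after, the same to the tenth.

Among 442 counted pairs that 386 reactions of the class form, a single barrier moves by a median of 0.6 kcal/mol, the gap of a pair by a median of 0.1 kcal/mol, signs left aside; eight of ten gaps stay within 0.1 kcal/mol; of the 89 pairs whose gap is called at B3LYP/def2-SVP, the order at B3LYP-D3(BJ)/def2-SVP is the same in 82, the reverse in none and too close to call in 7; this pair is among those counted.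

Turning to a further pair of the class, the gap at B3LYP/def2-SVP stands for the gap at B3LYP-D3(BJ)/def2-SVP, give or take 0.1 kcal/mol in eight cases of ten; against a gap's 0.1 kcal/mol, a barrier's own median move is 0.6 kcal/mol: twice as much or more; the 0.1 kcal/mol comes from the spread of the gaps' moves and says nothing of the error of either level.

With 0.0 kcal/mol, the move of this pair's gap lies within the allowance of 0.1 kcal/mol; and the order stands: the lower barrier is the 3-furyl member's at B3LYP/def2-SVP and at B3LYP-D3(BJ)/def2-SVP.

How often such an estimate holds was counted on some computed cases of the class; for further cases it may hold less often.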